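Bonds to make and break in `COC[C:9]#[N+:1][N-:5]C.c1csc([CH:4]=[O:7])c1>>COC[C:9]1=[N:1][N:5](C)[C@H:4](c2cccs2)[O:7]1`: C9-O7 and N5-C4 are the two new bonds, and no bond is drawn as breaking outright. C9-N1 goes from triple to double as drawn, and O7-C4 drops to a single bond. As drawn, from left to right, this step is a 1,3-dipolar cycloaddition of a nitrile imine to a carbonyl group.

Reading the structures: C9 carries the methoxymethyl group, N5 carries the methyl group, and C4 is the aldehyde carbon on the thiophene ring. N1 holds the formal positive charge and N5 the formal negative one, and the product is drawn with neither. The product closes a five-membered ring of C9, N1, N5, C4 and O7, with C4 as a stereocentre.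

Note to self: the saddle point and the minima on both sides were optimised at B3LYP-D3(BJ)/def2-SVP, and at that saddle point the reacting atoms form a ring of five atoms. Every other level here is a single point on those geometries.

Open questions for this one saddle point: how high does the barrier read at the geometry's own level, what does swapping the basis set do to it, and what does the other functional do, with each basis set? Does the reaction energy differ from level to level too?

For the energies, what follows is electronic energy at B3LYP-D3(BJ)/def2-SVP in the gas phase, with each barrier counted from the separated molecules, wherever nothing else is named.

One basis set swapped, same functional: from B3LYP-D3(BJ)/def2-SVP to B3LYP-D3(BJ)/6-31G(d)//B3LYP-D3(BJ)/def2-SVP the barrier, counted from the separated molecules, moves by 0.4 kcal/mol: the two values count as about the same; both barriers are in electronic energy in the gas phase. Other functional, same basis set as the geometry's level: from B3LYP-D3(BJ)/def2-SVP to ωB97X-D/def2-SVP//B3LYP-D3(BJ)/def2-SVP the barrier, counted from the separated molecules, rises by 2.0 kcal/mol; both barriers are in electronic energy in the gas phase. Now that second functional with its other basis set: from B3LYP-D3(BJ)/def2-SVP to ωB97X-D/def2-TZVP//B3LYP-D3(BJ)/def2-SVP the barrier, counted from the separated molecules, rises by 6.0 kcal/mol; both barriers are in electronic energy in the gas phase.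

Now the barriers themselves, in the same order of levels. Level after level on the same structures (the saddle point and the minima on both sides, from B3LYP-D3(BJ)/def2-SVP), the barrier in electronic energy above the separated molecules in the gas phase reads 2.2 kcal/mol at B3LYP-D3(BJ)/def2-SVP, 2.6 kcal/mol at B3LYP-D3(BJ)/6-31G(d), 4.2 kcal/mol at ωB97X-D/def2-SVP and 8.2 kcal/mol at ωB97X-D/def2-TZVP.

Now the reaction energies, from the separated reactants to the product, again in that order. For this step the calculation gives a reaction energy that comes to -47.3 kcal/mol between the separate, relaxed molecules of the two sides, in electronic energy at B3LYP-D3(BJ)/def2-SVP in the gas phase. The basis set swap brings a reaction energy that comes to -47.6 kcal/mol between the separate, relaxed molecules of the two sides, in electronic energy at B3LYP-D3(BJ)/6-31G(d)//B3LYP-D3(BJ)/def2-SVP in the gas phase. Next in line stands a reaction energy that comes to -56.0 kcal/mol between the separate, relaxed molecules of the two sides, in electronic energy at ωB97X-D/def2-SVP//B3LYP-D3(BJ)/def2-SVP in the gas phase. The last level has a reaction energy that comes to -50.6 kcal/mol between the separate, relaxed molecules of the two sides, in electronic energy at ωB97X-D/def2-TZVP//B3LYP-D3(BJ)/def2-SVP in the gas phase.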